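`c1cc(-c2cc[n:7][c:3]([N:1]=[N+:6]=[N-:5])c2)co1`

One bond has to be made in this step and none has to be broken: N7-N5 forms, joining the pyridine nitrogen to the terminal nitrogen of the azide group. The molecule that carries these atoms is `c1cc(-c2cc[n:7][c:3]([N:1]=[N+:6]=[N-:5])c2)co1`. Its pyridine ring has six members, five carbons and one nitrogen, and bears two substituents. C3 is a ring carbon directly bonded to N7, and it carries the azide group, a chain that runs from C3 through N1 and N6 to N5. As drawn, N1 is double-bonded to N6 and N6 is double-bonded to N5, with a formal positive charge on N6 and a formal negative charge on N5. N7 has two ring neighbours and carries no substituent. The second substituent is a furan ring of five members, four carbons and one oxygen. It is attached through its beta carbon to the pyridine carbon opposite N7, and one unsubstituted ring carbon separates that carbon from C3.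

The whole change is drawn as `c1cc(-c2cc[n:7][c:3]([N:1]=[N+:6]=[N-:5])c2)co1>>c1cc(-c2cc[n:7]3[n:5][n:6][n:1][c:3]3c2)co1`. In the same step C3-N1 gains double-bond character and N1-N6 loses some. N6-N5, the remaining bond of the chain, stands as a ring bond in the product.

The product is `c1cc(-c2cc[n:7]3[n:5][n:6][n:1][c:3]3c2)co1`. Its new ring has five members, four nitrogens and one carbon, and it is fused to the pyridine ring. N7 and C3 are the two atoms that the rings share, and the drawn product carries no formal charges. The furan ring stands in the product on the same pyridine carbon, opposite N7, and is drawn as in the reactant.

A card of this reaction's class is counted over 57 reactions that we have computed ourselves, each with a path that joins its two ends; each is, as drawn, an azide-tetrazole ring closure; all of them start from a 2-azidopyridine with a group at position 4. A barrier counts from the minimum at the reactant end of the path; all energies are electronic, at ωB97M-V/def2-TZVP//B3LYP-D3(BJ)/def2-SVP in the gas phase. Eight of ten barriers of the card lie between 19.7 kcal/mol and 20.4 kcal/mol; the median is 20.1 kcal/mol. With each member left out in turn, the median of the others misses its barrier by 0.2 kcal/mol on the mean and comes within two kcal/mol for 100% of them. For this reaction the estimate, the median of the other members, is 20.1 kcal/mol. Its calculated barrier is 20.0 kcal/mol. Against the card's middle eight tenths this barrier lies inside the span. The estimate is 0.1 kcal/mol too high; this miss is about as large as the card's mean error, 0.2 kcal/mol. At the saddle point, for N7-N5 the card's middle eight tenths run from 1.97 Å to 1.99 Å, the card's estimate is 1.98 Å, the calculated length 1.98 Å. The saddle point is early, judged by how far the bond changes have come.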